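`c1c(ccc[c:2]1[NH:4][C:6](=[O:7])[CH2:3][C:5](C)(C)C)C(=O)N1CCC[C@H](C(Nc2ccc(cc2)Cl)=O)C1`

The carbonyl carbon C6 carries O7 and the methylene C3, which holds a tert-butyl group through its quaternary carbon C5, while N4 carries H4 and a benzene ring through C2. That ring bears, at a meta position, a second amide whose nitrogen lies in a piperidine ring, and the piperidine in turn carries a further amide ending in a chlorophenyl group. The whole molecule is `c1c(ccc[c:2]1[NH:4][C:6](=[O:7])[CH2:3][C:5](C)(C)C)C(=O)N1CCC[C@H](C(Nc2ccc(cc2)Cl)=O)C1`. The moving part is C6-N4, the link joining the carbonyl to the nitrogen. What happens here is a rotation about the carbon-nitrogen bond in an N-aryl amide. In the form it leaves C2 stands on the side of O7, and in the form it reaches H4 does. Structures and energies are those of a neural network potential named OrbMol v2.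

The forecaster saw a note on the starting form, the drawing and the kind of step, and no number. It took the start as the ordinary secondary amide, with the ring lying almost flat and an ortho hydrogen in mild contact with O7, and it reasoned that in the end form the ring had to twist out of the amide plane toward C3, giving up some conjugation and that contact. It judged the clash moderate rather than severe, because C3 acted as a spacer and let the tert-butyl group turn away from the ring, and it placed the end somewhat above that of a simple anilide. For the barrier it looked to the broken overlap between the nitrogen lone pair and the carbonyl, and it held that the aryl group, already drawing on that lone pair and able to compensate in part at the saddle, brought the climb below that of a plain secondary amide. In the gas phase the polar start gained no extra stabilisation, the distant meta amide substituent weakened the resonance a little further, and the bulky acyl side added some strain to the start. At the saddle it pictured C6-N4 losing its partial double bond as the nitrogen pyramidalised, and it let the axis stretch accordingly.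

The calculation then gives the path point by point. OrbMol v2 imitates ωB97M-V with def2-TZVPD. C6-N4 is 1.37 Å in the form it leaves, 1.46 Å at the saddle and 1.38 Å in the form it reaches. On the axis at the transition state the forecaster gave 1.44 Å, which is 0.02 Å too short. In the form it leaves the torsion O7-C6-N4-H4 is about 180°, at the transition state 72°, in the form it reaches about -5°. At the transition state the dihedral angle O7-C6-N4-C2 comes to -54°; it is about -5° in the form it leaves and about 175° in the form it reaches. At the transition state both groups on N4 lean toward O7, one on each face of the carbonyl plane. The sum of the three bond angles at N4 goes from 360° in the form it leaves to about 335° in the transition state and to 360° in the form it reaches. C6-O7 runs from 1.22 Å in the form it leaves to 1.20 Å in the transition state and to 1.22 Å in the form it reaches. C6-C3 goes from 1.51 Å through 1.50 Å at the transition state to 1.51 Å. A turn about C3-C6 comes with the motion. In the form it leaves the torsion C5-C3-C6-O7 is about 85°, at the transition state 1°, in the form it reaches about 85°. N4-C2 turns as well on the way.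

Gas-phase electronic energy is meant, measured from the starting form. The step demands a climb of 18.1 kcal/mol to the saddle point. The path was traced from a single starting conformer. The forecast of 16.0 kcal/mol for the barrier proved 2.1 kcal/mol too low. The step ends 4.5 kcal/mol above its start. That leaves 13.6 kcal/mol for the reverse step. The guess for end minus start, 3.5 kcal/mol, lay 1.0 kcal/mol too low. Only one of the two paths over the top was followed.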